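Question: follow the step below along its path, bond by bond, and say how high its barrier is.

The reactant `CC(=O)OCc1cccc([C:10]2=[CH:5][C:6](=[O:8])[C:1](=[O:7])[O:9]2)c1` holds a five-membered ring with two adjacent carbonyl groups and one ring oxygen. C1 carries O7 as its carbonyl oxygen and stands between the ring oxygen O9 and C6. C6 carries O8 as its carbonyl oxygen and is bonded to C5, which bears one hydrogen and is joined by the ring double bond to C10. C10 is bonded to O9 and bears a benzene ring, and that benzene ring carries an ester side chain.

The reaction as drawn is `CC(=O)OCc1cccc([C:10]2=[CH:5][C:6](=[O:8])[C:1](=[O:7])[O:9]2)c1>>CC(=O)OCc1cccc([C:10]([CH:5]=[C:6]=[O:8])=[O:9])c1.[C-:1]#[O+:7]`. The step drawn here, read from left to right, is a loss of carbon monoxide from a furan-2,3-dione to an alpha-oxoketene. O9-C1 breaks and C1-C6 breaks, so C1 leaves with O7 as carbon monoxide. O9-C10 rises to a double bond, C6-C5 rises to a double bond, C1-O7 rises to a triple bond and C5-C10 drops to a single bond.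

The forecaster pictured the electron flow starting at O9. The lone pair on O9 would push into C10 as O9-C1 stretched, and the ring double bond would shift toward C6. O8 would absorb the charge arriving at C6. The benzene ring on C10 should help by conjugation with the developing ketone. The forecaster reasoned that C1-C6 would let go only after that reorganisation. It concluded that O9-C1 would change first and that the path would run in two stages. The forecaster judged that the transition state would lie near the middle of the path. The forecaster argued that two strong bonds would have to weaken before carbon monoxide and the ketene repaid the cost. The forecaster guessed a value for the barrier on that ground.

For the numbers, unless something else is named, an energy here is an electronic energy at B3LYP-D3(BJ)/def2-SVP in the gas phase, and a barrier is counted from the minimum at the reactant end of the path. Bond orders are Wiberg bond orders in the IAO basis and charges are IAO charges. The bonds to watch are O9-C1 and C1-C6: at 2% of the stretch of the path in which the bonds change the electronic energy at B3LYP-D3(BJ)/def2-SVP in the gas phase is 5.7 kcal/mol above the minimum at the reactant end of the path, with O9-C1 at 1.48 Å (bond order 0.88), C1-C6 at 1.62 Å (0.83).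

Do these two bonds change together or one after the other? The blind forecast that O9-C1 would change before C1-C6 along the path holds: along the path O9-C1 changes before C1-C6. O9-C1 reaches half of its change at 27% of the stretch of the path in which the bonds change, and C1-C6 reaches half of its change at 43% of that stretch. The shape of the path: the blind forecast that the path would run in two stages does not hold: the path has a single stage.

Where does the transition state lie? The transition state comes at 48% of the stretch of the path in which the bonds change. The blind forecast that the transition state would be central does not hold: the two breaking bonds have made 67% of their change in bond order at the transition state, on average: by that measure (under 40% early, over 60% late) it is late; where it lies on the way, in per cent of the stretch, is another measure.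

How high is that transition state? The calculation gives a 27.9 kcal/mol barrier in electronic energy above the minimum at the reactant end of the path at ωB97M-V/def2-TZVP//B3LYP-D3(BJ)/def2-SVP in the gas phase. The path itself has a 28.1 kcal/mol barrier in electronic energy above the minimum at the reactant end of the path at B3LYP-D3(BJ)/def2-SVP in the gas phase. The blind forecast of 30.0 kcal/mol for the barrier in electronic energy above the minimum at the reactant end of the path at B3LYP-D3(BJ)/def2-SVP in the gas phase came out 1.9 kcal/mol too high, which counts as a hit.

Back to O9-C1 and C1-C6 at a further point: at 73% of the stretch of the path in which the bonds change the electronic energy at B3LYP-D3(BJ)/def2-SVP in the gas phase is 25.7 kcal/mol above the minimum at the reactant end of the path, with O9-C1 at 2.28 Å (bond order 0.13), C1-C6 at 2.40 Å (0.13). The point at 73% of that stretch is not the path's end: its energy stands 7.1 kcal/mol above the minimum at the product end of the path. The step has a reaction energy in electronic energy between the minima at the two ends of the path at B3LYP-D3(BJ)/def2-SVP in the gas phase that comes to 18.6 kcal/mol.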